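Student: How high is the barrier when ethane and carbamic acid trade partners to give propanoic acid and ammonia, and what does the transition state look like?

Let us begin with what a forecaster could see, and what it could not. It had the drawn structures, the list of bonds that change, and the question. It had no number from any calculation. The reactants are `C[CH3:4]` and `O=[C:1](O)[NH2:6]`, and the products are `C[CH2:4][C:1](=O)O` and `[NH3:6]`. Between the two sides, C4-C1 forms and H4-N6 forms, while C4-H4 breaks and C1-N6 breaks. The four reacting atoms, C4, H4, N6 and C1, make a ring of four at the transition state.

From these structures the forecaster reasoned toward a very tall barrier. It thought that nothing in the alkane helps the exchange. In the forecaster's view the bond from carbon to hydrogen in ethane should be strong and non-polar, and C4 was thought to have neither a lone pair nor a pi system with which to reach C1. The forecaster judged the four-membered arrangement to be electronically unfavourable, with C4 expected to carry five partial contacts. It reasoned further that the nitrogen lone pair would have to turn toward H4, so that its conjugation with the carbonyl group would have to be given up.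

On the look of the transition state, the forecaster argued that the bonds traded should be of nearly equal worth. With so small a driving force it expected a central transition state. For the geometry, the forecaster pictured H4 caught between C4 and N6, so that C4-H4 would be clearly stretched from its normal length. It reasoned that C4 could turn its orbital toward C1 only once the hydrogen had moved away, so the new contact C4-C1 should still be long.

Bond orders (Wiberg, IAO basis) and IAO charges are ours, at B3LYP-D3(BJ)/def2-SVP on the geometries of the RGD1 data set. The saddle point and the energies are that set's own: electronic energies at B3LYP-D3/TZVP in the gas phase, each side as the set optimised it, each molecule on its own. The set assigned the saddle point to this reaction with a trained classifier, and it reports no path followed from it at a DFT level.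

Take the geometry of the ring to begin with. The optimised saddle point has a C4-C1 distance of 2.10 Å at the transition state. For this contact, the forecast of 2.10 Å for C4-C1 came out exactly right, which counts as a hit. The bond from carbon to hydrogen comes next, and the same structure shows a C4-H4 distance of 1.53 Å. The forecast of 1.45 Å for C4-H4 came out 0.08 Å too short, which counts as a hit. The two bonds to nitrogen complete the ring, with an H4-N6 distance of 1.20 Å and a C1-N6 distance of 1.56 Å.

Bond orders tell how much of each change has taken place in this one picture. On the two bonds to C4: C4-H4 has made 72% of its change in bond order, and C4-C1 has made 39% of its change in bond order. On the two bonds to N6: H4-N6 has made 55% of its change in bond order, and C1-N6 has made 34% of its change in bond order. Two comparisons can be made within the ring: C4-H4 is further along than C4-C1 at the transition state, and H4-N6 is further along than C1-N6 at the transition state. Over the whole ring, on average the four forming and breaking bonds stand at 50% of their change in bond order at the transition state. As to where the saddle point stands between the two sides, the blind forecast that the transition state would be central holds: the transition state is central.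

Now the energies. The two sides are linked by a reaction energy that comes to -0.7 kcal/mol. For the back reaction the data set has a 76.6 kcal/mol reverse barrier above the separate products. In the forward direction, which is what you asked about, the calculation gives a barrier of 75.9 kcal/mol above the separate reactants. On that height, the blind forecast of 95.0 kcal/mol for the barrier came out 19.1 kcal/mol too high. A second calculation, at the more reliable ωB97M-V/def2-TZVP//B3LYP-D3(BJ)/def2-SVP and with each molecule at its lowest located minimum, gives this step a forward barrier of 85.5 kcal/mol.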